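`[cH:10]1[cH:11][n:6][n:4][cH:2][n:9]1.C[C:1](C(F)(F)F)=[CH2:5]`

On the alkene, C1 carries a methyl group and a trifluoromethyl group, and C5, at the other end of the double bond, is a bare methylene end; on the ring partner, C2 stands between N4 and N9, and C11 stands between C10 and N6, each with one hydrogen. The reaction as drawn is `[cH:10]1[cH:11][n:6][n:4][cH:2][n:9]1.C[C:1](C(F)(F)F)=[CH2:5]>>C[C@@:1]1(C(F)(F)F)[C@@H:11]2[CH:10]=[N:9][C@@H:2]([N:4]=[N:6]2)[CH2:5]1`. As drawn, from left to right, this step is a Diels-Alder reaction of an azine with an alkene.

The ring partner is a six-membered ring of three carbons and three nitrogens, in which N4 and N6 are bonded to each other and C10 also bears one hydrogen. The right side is a single bicyclic molecule with C2 and C11 as its bridgeheads. Three bridges of two atoms each link them: C10 and N9, N4 and N6, C1 and C5. Two bonds form, C11-C1 and C2-C5. The new C11-C1 bond gives C1 four carbon neighbours, and the new C2-C5 bond ties the methylene end to the ring carbon between the two nitrogens. C1-C5 drops to a single bond. In the former ring, C11-N6, N4-C2, C10-C11 and C2-N9 each drop to a single bond, while N6-N4 and C10-N9 each rise to a double bond. No bond breaks outright.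

Electronic energies in the gas phase are used throughout; one set of geometries, optimised at B3LYP-D3(BJ)/def2-SVP, serves both levels; a reaction energy is the difference between the separate, relaxed molecules of the two sides. The reaction energy of this step is -5.4 kcal/mol at B3LYP/def2-SVP, -15.2 kcal/mol at B3LYP-D3(BJ)/def2-SVP; that is a shift of -9.8 kcal/mol. In this class, with 586 steps counted, shifts run from -12.3 kcal/mol to -8.6 kcal/mol in eight cases of ten, with a median of -10.4 kcal/mol; among those counted, this step lies inside that span. Given a further step of the class, take 10.4 kcal/mol off the value at B3LYP/def2-SVP, and the result estimates its reaction energy at B3LYP-D3(BJ)/def2-SVP, with a margin of 1.9 kcal/mol (how far the span above reaches from its median); the margin is on the shift between the two levels alone, not on how accurate either level is. Applied to this step, the rule turns -5.4 kcal/mol into -15.8 kcal/mol (less 10.4 kcal/mol); the value computed at B3LYP-D3(BJ)/def2-SVP is -15.2 kcal/mol, a gap of 0.6 kcal/mol, inside the margin.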